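Faced with `c1ccc(-[c:2]2o[cH:1][cH:7][cH:3]2)cc1.FC(F)(F)[CH:4]=[O:9]>>FC(F)(F)[C@@H:4]1[C@H:1]2O[C@:2](c3ccccc3)([CH:3]=[CH:7]2)[O:9]1`, the forecaster thought of the furan ring, and it reasoned that this ring would be a reluctant diene. It expected the ring to pay for the stabilisation it would lose on reacting.

Now read the drawing itself. The molecule on the left is a furan with a phenyl group on C2. C1 is the other carbon beside the ring oxygen, and C7 and C3 complete the five-membered ring. The molecule on the right is an aldehyde: C4 carries a trifluoromethyl group and a double bond to O9. Two bonds form, C1-C4 and C2-O9, so C4 and O9 become a two-atom bridge between C1 and C2. C4-O9 drops to a single bond, C1-C7 and C3-C2 drop to single bonds, and C7-C3 rises to a double bond.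

The step drawn here, read from left to right, is a hetero-Diels-Alder reaction of a diene with a heterodienophile. Partner A is `c1ccc(-[c:2]2[cH:3][cH:7][cH:1]o2)cc1`, which bears C1, C2, C3 and C7, and partner B is `[O:9]=[CH:4]C(F)(F)F`, which bears C4 and O9.

The forecaster judged the aldehyde a weak dienophile as well. It expected the trifluoromethyl group to drain electrons from C4 and make that carbon a good acceptor for C1. It reasoned that the phenyl group and the ring oxygen should both stabilise positive charge developing at C2. The forecaster concluded that C1-C4 should form well ahead of C2-O9. It pictured C1-C4 as a partly formed bond at the transition state, and it pictured C2-O9 as still long. These same effects should pay back part of the cost of the lost ring stabilisation. Bringing two molecules together would add an entropic cost on top. The forecaster inferred a definite figure for the free-energy barrier from these items. It concluded that the transition state should be central overall, since the shorter bond would have come a good way while the longer one had hardly started and the ring distortion would be only partly developed.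

Start with the new carbon-carbon bond. The optimised structure has C1-C4 measuring 1.76 Å at the transition state. The forecast of 2.05 Å for C1-C4 came out 0.29 Å too long. The finished bond appears as C1-C4 measuring 1.57 Å at the product end of the path.

The carbon-oxygen bond comes next. Across the ring the same structure has C2-O9 measuring 2.07 Å at the transition state. The forecast of 2.55 Å for C2-O9 came out 0.48 Å too long. The finished bond appears as C2-O9 measuring 1.47 Å at the product end of the path.

Lengths alone leave open how far each bond has come, and bond orders speak to that. By bond order is meant the Wiberg bond order in the IAO basis, by charge the IAO charge, at B3LYP-D3(BJ)/def2-SVP. The calculation gives a C1-C4 bond order of 0.69 at the transition state and a C2-O9 bond order of 0.32. In the old furan ring stand a C7-C3 bond order of 1.67, a C1-C7 bond order of 1.14 and a C3-C2 bond order of 1.19. The old carbonyl shows a C4-O9 bond order of 1.30. C1-C4 has covered 73% of the way to its product bond order, and C2-O9 has covered 36% of the way to its product bond order. On average the two forming bonds stand at 54% of their change in bond order. The blind forecast that the transition state would be central holds: the saddle point is central. Along the path the bonds change in one stage.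

What of the charge between the two molecules? Partner A has given up 0.40 e of charge at the transition state, and partner B has taken up 0.40 e of charge at the transition state. On the oxygen of the aldehyde the calculation has a charge of -0.33 e on O9 at the reactant end of the path and then a charge of -0.51 e on O9 at the transition state.

The frontier orbitals of the separate molecules belong here too. Partner A has the HOMO of partner A at -5.8 eV at B3LYP-D3(BJ)/def2-SVP and the LUMO of partner A at -1.1 eV at B3LYP-D3(BJ)/def2-SVP. Partner B has the HOMO of partner B at -8.3 eV at B3LYP-D3(BJ)/def2-SVP and the LUMO of partner B at -2.2 eV at B3LYP-D3(BJ)/def2-SVP. The gap from the HOMO of partner B to the LUMO of partner A at B3LYP-D3(BJ)/def2-SVP, 7.2 eV, is larger than the gap from the HOMO of partner A to the LUMO of partner B at B3LYP-D3(BJ)/def2-SVP, 3.6 eV.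

Energies come last. For these, energies are given in free energy (harmonic, 1 atm) at ωB97M-V/def2-TZVP//B3LYP-D3(BJ)/def2-SVP in the gas phase and a barrier is counted from the separated molecules, unless something else is named. Getting the two molecules into the shape of the transition state has its price, and the electronic distortion energy of partner A at B3LYP-D3(BJ)/def2-SVP in the gas phase, 31.5 kcal/mol, is larger than that of partner B, 24.8 kcal/mol. The 31.5 kcal/mol of electronic energy to distort partner A, the 24.8 kcal/mol of electronic energy to distort partner B and the electronic interaction energy of -44.2 kcal/mol between them add up to the barrier of 12.1 kcal/mol in electronic energy above the separated molecules at B3LYP-D3(BJ)/def2-SVP in the gas phase. For the step from start to finish the calculation gives a 13.0 kcal/mol reaction energy at ωB97M-V/def2-TZVP//B3LYP-D3(BJ)/def2-SVP in the gas phase, in free energy (harmonic, 1 atm), between the separate, relaxed molecules of the two sides. The climb to the transition state comes out as a 28.3 kcal/mol barrier at ωB97M-V/def2-TZVP//B3LYP-D3(BJ)/def2-SVP in the gas phase, in free energy (harmonic, 1 atm), above the separated molecules. The blind forecast of 27.0 kcal/mol for the barrier in free energy (harmonic, 1 atm) above the separated molecules at ωB97M-V/def2-TZVP//B3LYP-D3(BJ)/def2-SVP in the gas phase came out 1.3 kcal/mol too low, which counts as a hit.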